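What can be said before any energy is known? The step as drawn is `CO[C:1]1=[C:3](OC)[CH2:2][C:6](=O)[O:7][CH2:8]1>>CO[C:1]([C:3](OC)=[CH2:2])=[CH2:8].O=[C:6]=[O:7]`. The reactant is drawn with a six-membered ring. A methoxy group sits on C1 and another on C3, and these two carbons share the ring double bond. C2 is a methylene lying between C3 and the carbonyl carbon C6. C8 is a methylene lying between C1 and the ring oxygen O7.

Which bonds have to change? C2-C6 breaks and C8-O7 breaks. C2-C3 rises to a double bond, and so does C1-C8, while C3-C1 drops to a single bond. O7-C6 rises to a double bond, and C6 and O7 leave as carbon dioxide.

As drawn, from left to right, this step is a retro-hetero-Diels-Alder loss of carbon dioxide from a 3,6-dihydro-2-pyranone to a diene.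

What might one reasonably assume from this? The forecaster pictured a concerted fragmentation. The forecaster reasoned that the lone pairs of the two methoxy groups should stabilise the transition state. It reasoned that two sigma bonds would have to stretch before the second carbonyl pi bond of carbon dioxide and the diene conjugation were gained, so the ring should still resist fragmentation. The forecaster argued that two sigma bonds would be traded for a very strong carbon-oxygen pi bond and a carbon-carbon pi bond. It expected the conjugated diene with its two methoxy groups to add to that gain, and it expected the products to end below the reactant.

How high is the climb, and what does that figure refer to? Energies are given in electronic energy at ωB97M-V/def2-TZVP//B3LYP-D3(BJ)/def2-SVP in the gas phase, unless something else is named, and a barrier is counted from the reactant at its lowest located minimum. For this saddle point the calculation arrives at a barrier in electronic energy above the reactant at its lowest located minimum at ωB97M-V/def2-TZVP//B3LYP-D3(BJ)/def2-SVP in the gas phase that comes to 35.9 kcal/mol. The blind forecast of 39.0 kcal/mol for the barrier in electronic energy above the reactant at its lowest located minimum at ωB97M-V/def2-TZVP//B3LYP-D3(BJ)/def2-SVP in the gas phase was 3.1 kcal/mol too high.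

Is that figure tied to a single level? The barrier in electronic energy above the reactant at its lowest located minimum in the gas phase, always with the saddle point and the minima on both sides as optimised at B3LYP-D3(BJ)/def2-SVP, comes to 32.0 kcal/mol at B3LYP-D3(BJ)/def2-SVP, 37.5 kcal/mol at M06-2X/6-311+G(d,p), 40.5 kcal/mol at M06-2X/6-31G(d), 34.9 kcal/mol at ωB97X-D/def2-TZVP and 35.9 kcal/mol at ωB97M-V/def2-TZVP.

Which shift belongs to which method? Going from B3LYP-D3(BJ)/def2-SVP to ωB97X-D/def2-TZVP//B3LYP-D3(BJ)/def2-SVP, in electronic energy in the gas phase, raises the barrier, counted from the reactant at its lowest located minimum, by 2.9 kcal/mol. Next, going from B3LYP-D3(BJ)/def2-SVP to M06-2X/6-311+G(d,p)//B3LYP-D3(BJ)/def2-SVP, in electronic energy in the gas phase, raises the barrier, counted from the reactant at its lowest located minimum, by 5.5 kcal/mol. Finally, going from B3LYP-D3(BJ)/def2-SVP to M06-2X/6-31G(d)//B3LYP-D3(BJ)/def2-SVP, in electronic energy in the gas phase, raises the barrier, counted from the reactant at its lowest located minimum, by 8.5 kcal/mol.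

Where does the step lead, and between which states is that counted? One answer is a reaction energy of -7.1 kcal/mol in electronic energy between the minima at the two ends of the path at B3LYP-D3(BJ)/def2-SVP in the gas phase. A second is a reaction energy of -8.1 kcal/mol in electronic energy between the minima at the two ends of the path at ωB97M-V/def2-TZVP//B3LYP-D3(BJ)/def2-SVP in the gas phase. A third is a reaction energy of -7.2 kcal/mol in electronic energy between the separate, relaxed molecules of the two sides at ωB97M-V/def2-TZVP//B3LYP-D3(BJ)/def2-SVP in the gas phase. The blind forecast of -8.0 kcal/mol for the reaction energy in electronic energy between the separate, relaxed molecules of the two sides at ωB97M-V/def2-TZVP//B3LYP-D3(BJ)/def2-SVP in the gas phase was 0.8 kcal/mol too low, which counts as a hit.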